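What can be read off the drawing before any energy is asked for? The common starting structure is `N1[C@H:8]2[C:2](=[O:11])[C@@H:7]1[CH:3]=[CH:10]2`, a bicyclic ketone. Two bridgehead carbons, C7 and C8, are spanned three times: by the carbonyl carbon C2 with its oxygen O11, by the nitrogen with its hydrogen, and by the alkene carbons C3 and C10. Each bridgehead carries one hydrogen and touches the carbonyl group, the nitrogen and an alkene carbon.

Which bonds must each path change? On path 2, `N1[C@H:8]2[C:2](=[O:11])[C@@H:7]1[CH:3]=[CH:10]2>>[O+:11]#[C-:2].[nH]1[cH:8][cH:10][cH:3][cH:7]1`, C2-C7 breaks and C2-C8 breaks, and carbon monoxide leaves a five-membered ring with nitrogen in it. On path 1, `O=C1[C@@H]2C=[CH:10][C@H:8]1[NH:4]2>>[O-]C1=[C+:8][NH:4][C@H]1C=[CH2:10]`, the bridgehead hydrogen moves: C8-H8 breaks, C10-H8 forms, and C8-C10 breaks, which leaves a four-membered ring drawn with a positive carbon and a negative oxygen. On path 3, `[O:11]=[C:2]1[C@H:8]2[CH:10]=[CH:3][C@@H:7]1[NH:4]2>>[O:11]=[c:2]1[nH:4][cH:7][cH:3][cH:10][cH:8]1`, C2-N4 forms while C2-C7 breaks and N4-C8 breaks, and a six-membered ring with the carbonyl group next to nitrogen results.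

What would one expect from the structures alone? The forecaster reasoned that expelling a stable closed-shell molecule in one step should be the easiest of the three. It reasoned that the ring left behind would gain stabilisation already on the way. For path 3 the forecaster expected a harder passage, since three bonds would have to change at once in a rigid cage. The forecaster thought that the ring formed there would still keep this path within reach. For path 1 the forecaster expected the hardest climb, since a hydrogen would have to migrate across a short arc and charges would have to be separated.

What do the saddle points look like? For path 2 the calculation gives C2-C7 at 1.97 Å and C2-C8 at 1.96 Å at the transition state of path 2. How far have the bonds come? A convention is needed here: bond orders are Wiberg bond orders in the IAO basis, at B3LYP-D3(BJ)/def2-SVP. On that scale, the two breaking bonds have made 42% of their change in bond order on average at the transition state of path 2, and C2-C7 and C2-C8 are about equally far along at the transition state of path 2.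

For path 1 the calculation gives C10-H8 at 1.58 Å and C8-H8 at 1.21 Å and C8-C10 at 2.29 Å at the transition state of path 1. As for the sequence, at the transition state of path 1, C8-C10 is further along than C10-H8, and at the transition state of path 1, C8-H8 and C10-H8 are about equally far along. Overall, the three forming and breaking bonds have made 36% of their change in bond order on average at the transition state of path 1.

For path 3 the calculation gives C2-N4 at 1.47 Å and C2-C7 at 2.13 Å and N4-C8 at 1.60 Å at the transition state of path 3. Here at the transition state of path 3, N4-C8 is less advanced than C2-N4, and at the transition state of path 3, N4-C8 is less advanced than C2-C7. Overall, the three forming and breaking bonds have made 55% of their change in bond order on average at the transition state of path 3.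

How evenly do the bonds of each path change? The calculation ranks them in rising order of the synchronicity at the transition state: path 3, 0.70; path 1, 0.76; path 2, 0.99. Where along its path does each saddle point lie? The transition state of path 2 is central, the transition state of path 3 is central, and the transition state of path 1 is early.

Now the energies, which need a convention too: unless something else is named, an energy here is an electronic energy at ωB97M-V/def2-TZVP on geometries from B3LYP-D3(BJ)/def2-SVP in the gas phase, and a barrier is counted from the minimum at the reactant end of the path. On the ranking of the barriers, the blind forecast that the barriers would rise in the order path 2, path 3 and path 1 holds: in rising order of the barrier in electronic energy above the minimum at the reactant end of the path at ωB97M-V/def2-TZVP//B3LYP-D3(BJ)/def2-SVP in the gas phase: path 2, 12.6 kcal/mol; path 3, 42.5 kcal/mol; path 1, 74.6 kcal/mol. How wide is the gap between the two nearest rivals? By the calculation, the barrier in electronic energy above the minimum at the reactant end of the path at ωB97M-V/def2-TZVP//B3LYP-D3(BJ)/def2-SVP in the gas phase of path 3 lies 29.9 kcal/mol above that of path 2. The verdict on the fork is that path 2 is favoured over path 3, of the paths computed. And where do the paths end? The calculation places the products in rising order of the reaction energy in electronic energy between the minima at the two ends of the path at ωB97M-V/def2-TZVP//B3LYP-D3(BJ)/def2-SVP in the gas phase: path 3, -63.1 kcal/mol; path 2, -47.0 kcal/mol; path 1, 30.7 kcal/mol. What does the geometry's own level say of the barriers? It gives a barrier on path 2 of 11.2 kcal/mol in electronic energy above the minimum at the reactant end of the path at B3LYP-D3(BJ)/def2-SVP in the gas phase. For the second rival it gives a barrier on path 3 of 36.1 kcal/mol in electronic energy above the minimum at the reactant end of the path at B3LYP-D3(BJ)/def2-SVP in the gas phase. For the hydrogen shift it gives a barrier on path 1 of 68.5 kcal/mol in electronic energy above the minimum at the reactant end of the path at B3LYP-D3(BJ)/def2-SVP in the gas phase.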